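`N(c1nc(nc2n([C@@H]3[S:7][C@H:2]([C:5]([N:4]([CH3:6])[CH3:1])=[O:3])[C@H]([C@H]3O)O)cnc21)Cl)(C)C`

On both sides of this step the purine with its chlorine and dimethylamino group, the five-membered ring holding sulfur S7 and its hydroxyl groups, and the amide on ring carbon C2 stay the same.

`N(c1nc(nc2n([C@@H]3[S:7][C@H:2]([C:5]([N:4]([CH3:6])[CH3:1])=[O:3])[C@H]([C@H]3O)O)cnc21)Cl)(C)C`

The moving part is the bond C5-N4. No bond forms or breaks: this is a rotation about the carbon-nitrogen bond in a tertiary amide. The carbonyl carbon C5 hangs on ring carbon C2, beside S7, and carries oxygen O3 and nitrogen N4, which bears the methyl groups C1 and C6. A neural network potential named OrbMol v2 gave both energies and geometries.

The forecaster worked from the drawing, the type of step and a note on the start, and was given no number. It reasoned that the nitrogen lone pair in the planar start delocalised into the carbonyl, giving the axis C5-N4 partial double-bond character, and that exchanging methyls C1 and C6 had to pass through a twisted saddle where that overlap was lost, with nitrogen pyramidal, the axis lengthened towards a single bond and the carbonyl shortened. It took a simple dimethyl amide in the gas phase as its reference. It then judged that the branched ring carbon C2 pressed against the methyl anti to O3, straining the start, and that twisting would relieve this clash and lower the barrier a little. It counted the withdrawing pull of sulfur S7 as a small effect and the purine as too remote to matter. The neighbouring ring hydroxyl seemed able to hydrogen bond to O3 at the start and raise the barrier slightly, though in the twisted form the same hydroxyl might reach the pyramidal nitrogen or keep hold of the less basic oxygen and win part of that back. Weighing steric relief against this residual hydrogen bonding, it settled on a barrier a little below that of the simple amide.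

The computed path now tests that forecast. The side of O3 is held by C1 in the form it leaves and by C6 in the form it reaches. Values are gas-phase electronic energy, counted from the starting minimum. The path climbs to a saddle point 15.9 kcal/mol above the start. The path was traced from a single starting conformer. The guess for the barrier, 14.5 kcal/mol, came out 1.4 kcal/mol too low. The end minus the start comes to 0.8 kcal/mol, and the two count as level.

The bond lengths come first. At the transition state C5-N4 comes to 1.44 Å; it is 1.36 Å in the form it leaves and 1.36 Å in the form it reaches. The guess for the axis at the transition state, 1.45 Å, was 0.01 Å too long. C5-O3 passes from 1.22 Å through 1.20 Å at the saddle point to 1.22 Å. The sum of the three bond angles at N4 moves from 358° through about 330° in the transition structure to 360°.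

The torsions then trace the turn itself. The torsion angle O3-C5-N4-C1 moves from about 5° through -51° at the transition state to about 180°. The torsion O3-C5-N4-C6 reads 71° at the transition state, against about 170° in the form it leaves and about 5° in the form it reaches. At the transition state both groups on N4 lean toward O3, one on each face of the carbonyl plane. Just one of the two ways over the top was computed. The group joined through C5-C2 turns as well. The torsion N4-C5-C2-S7 reads 69° at the saddle, against about 80° in the form it leaves and about 145° in the form it reaches. OrbMol v2 approximates ωB97M-V in def2-TZVPD.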